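Notes to self on this step, as drawn: `C/[CH:3]=[CH:1]/[CH:5]=[CH:9]/Cl.COC(=O)OC[CH:4]=[O:6]>>COC(=O)OC[C@H:4]1[C@H:9](Cl)[CH:5]=[CH:1][C@H:3](C)[O:6]1`. C3 carries the methyl group, C9 carries the chlorine, and C1 and C5 sit in the middle of the chain with hydrogen only. On the other partner, C4 is the aldehyde carbon, O6 is its oxygen, and the methylene on C4 bears the carbonate group. As drawn, from left to right, this step is a hetero-Diels-Alder reaction of a diene with a heterodienophile. Two bonds form: C9-C4 and C3-O6. C4-O6 drops to a single bond, C1-C3 and C9-C5 drop to single bonds as well, and C5-C1 rises to a double bond. The product has a six-membered ring of O6, C3, C1, C5, C9 and C4, with the chlorine on C9 and the methyl group on C3.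

Open points for later. How high is the saddle point above the two separated molecules? How much energy lies between the two sides of the reaction? How far do those two numbers differ from one level to the next?

The saddle point is exo, with the reacting atoms in a ring of six atoms. It and the minima on both sides were optimised at B3LYP-D3(BJ)/def2-SVP, and every other level in these notes is a single point on those structures. The setting, unless another is named: electronic energy, B3LYP-D3(BJ)/def2-SVP, the gas phase, with a barrier measured from the separated molecules.

To start, the optimised structures give a barrier of 13.6 kcal/mol in electronic energy above the separated molecules at B3LYP-D3(BJ)/def2-SVP in the gas phase. Across the whole step they give a reaction energy that comes to -28.7 kcal/mol in electronic energy between the separate, relaxed molecules of the two sides at B3LYP-D3(BJ)/def2-SVP in the gas phase.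

Now the basis set step. The single point there returns a barrier of 19.8 kcal/mol in electronic energy above the separated molecules at B3LYP-D3(BJ)/def2-TZVP//B3LYP-D3(BJ)/def2-SVP in the gas phase. For the two sides it returns a reaction energy that comes to -20.9 kcal/mol in electronic energy between the separate, relaxed molecules of the two sides at B3LYP-D3(BJ)/def2-TZVP//B3LYP-D3(BJ)/def2-SVP in the gas phase. Going from B3LYP-D3(BJ)/def2-SVP to B3LYP-D3(BJ)/def2-TZVP//B3LYP-D3(BJ)/def2-SVP, in electronic energy in the gas phase, raises the barrier, counted from the separated molecules, by 6.2 kcal/mol.

On to the other functionals, one after another, all with that same basis set. Next in line comes a barrier of 21.6 kcal/mol in electronic energy above the separated molecules at M06-2X/def2-TZVP//B3LYP-D3(BJ)/def2-SVP in the gas phase. Its partner number is a reaction energy that comes to -28.9 kcal/mol in electronic energy between the separate, relaxed molecules of the two sides at M06-2X/def2-TZVP//B3LYP-D3(BJ)/def2-SVP in the gas phase. Going from B3LYP-D3(BJ)/def2-SVP to M06-2X/def2-TZVP//B3LYP-D3(BJ)/def2-SVP, in electronic energy in the gas phase, raises the barrier, counted from the separated molecules, by 8.0 kcal/mol.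

The following single point yields a barrier of 20.8 kcal/mol in electronic energy above the separated molecules at ωB97M-V/def2-TZVP//B3LYP-D3(BJ)/def2-SVP in the gas phase. Beside it stands a reaction energy that comes to -29.1 kcal/mol in electronic energy between the separate, relaxed molecules of the two sides at ωB97M-V/def2-TZVP//B3LYP-D3(BJ)/def2-SVP in the gas phase. Going from B3LYP-D3(BJ)/def2-SVP to ωB97M-V/def2-TZVP//B3LYP-D3(BJ)/def2-SVP, in electronic energy in the gas phase, raises the barrier, counted from the separated molecules, by 7.2 kcal/mol.

Last on my list is a barrier of 23.4 kcal/mol in electronic energy above the separated molecules at ωB97X-D/def2-TZVP//B3LYP-D3(BJ)/def2-SVP in the gas phase. With it comes a reaction energy that comes to -25.9 kcal/mol in electronic energy between the separate, relaxed molecules of the two sides at ωB97X-D/def2-TZVP//B3LYP-D3(BJ)/def2-SVP in the gas phase. Going from B3LYP-D3(BJ)/def2-SVP to ωB97X-D/def2-TZVP//B3LYP-D3(BJ)/def2-SVP, in electronic energy in the gas phase, raises the barrier, counted from the separated molecules, by 9.8 kcal/mol.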